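`COC(=O)c1ccc(/[CH:2]=[S+:9]/[O-:8])cc1.CC(=O)[C:7]#[CH:4]`

We begin with the ring of five reacting atoms at the saddle point, C2, S9, O8, C7 and C4, in the step `COC(=O)c1ccc(/[CH:2]=[S+:9]/[O-:8])cc1.CC(=O)[C:7]#[CH:4]>>COC(=O)c1ccc([C@H:2]2[S:9][O:8][C:7](C(C)=O)=[CH:4]2)cc1`. The step drawn here, read from left to right, is a 1,3-dipolar cycloaddition of a sulfine (a thiocarbonyl oxide) to an alkyne.

Look at the drawing with us. C2 carries one hydrogen and the ring with the ester group, and S9 stands between C2 and O8. On the other partner, C7 carries the acetyl group and C4 is the terminal carbon with its hydrogen. Two bonds form, C2-C4 and O8-C7. C2-S9 drops to a single bond, and C4-C7 drops to a double bond.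

The saddle point and the minima on both sides are optimised at B3LYP-D3(BJ)/def2-SVP, and each other level is a single point on those geometries. Our questions for the board are these. How high is the barrier at each level? What is the reaction energy at each level? How far does each barrier stand from the one at the level of the geometry?

For the numbers on the board, barriers are counted from the separated molecules; unless something else is named they are given in electronic energy, in the gas phase, at B3LYP-D3(BJ)/def2-SVP. The calculation finds a 5.9 kcal/mol barrier in electronic energy above the separated molecules at B3LYP-D3(BJ)/def2-SVP in the gas phase. For the whole step we write down a reaction energy in electronic energy between the separate, relaxed molecules of the two sides at B3LYP-D3(BJ)/def2-SVP in the gas phase that comes to -66.1 kcal/mol.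

Now we hold the functional of that level and change the basis set. The next single point has a 5.5 kcal/mol barrier in electronic energy above the separated molecules at B3LYP-D3(BJ)/6-31G(d)//B3LYP-D3(BJ)/def2-SVP in the gas phase. Beside it goes a reaction energy in electronic energy between the separate, relaxed molecules of the two sides at B3LYP-D3(BJ)/6-31G(d)//B3LYP-D3(BJ)/def2-SVP in the gas phase that comes to -64.4 kcal/mol. How far is that barrier from our starting value? Going from B3LYP-D3(BJ)/def2-SVP to B3LYP-D3(BJ)/6-31G(d)//B3LYP-D3(BJ)/def2-SVP, in electronic energy in the gas phase, moves the barrier, counted from the separated molecules, by 0.4 kcal/mol, which counts as about the same.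

We hold the functional once again and take a third basis set. This single point has a 13.1 kcal/mol barrier in electronic energy above the separated molecules at B3LYP-D3(BJ)/def2-TZVP//B3LYP-D3(BJ)/def2-SVP in the gas phase. Next to it we note a reaction energy in electronic energy between the separate, relaxed molecules of the two sides at B3LYP-D3(BJ)/def2-TZVP//B3LYP-D3(BJ)/def2-SVP in the gas phase that comes to -47.3 kcal/mol. And the shift? Going from B3LYP-D3(BJ)/def2-SVP to B3LYP-D3(BJ)/def2-TZVP//B3LYP-D3(BJ)/def2-SVP, in electronic energy in the gas phase, raises the barrier, counted from the separated molecules, by 7.2 kcal/mol.

Now we change the functional and return to the basis set of the second level. Here the board gets a 9.1 kcal/mol barrier in electronic energy above the separated molecules at M06-2X/6-31G(d)//B3LYP-D3(BJ)/def2-SVP in the gas phase. For the whole step we have a reaction energy in electronic energy between the separate, relaxed molecules of the two sides at M06-2X/6-31G(d)//B3LYP-D3(BJ)/def2-SVP in the gas phase that comes to -71.0 kcal/mol. What is the shift this time? Going from B3LYP-D3(BJ)/def2-SVP to M06-2X/6-31G(d)//B3LYP-D3(BJ)/def2-SVP, in electronic energy in the gas phase, raises the barrier, counted from the separated molecules, by 3.2 kcal/mol.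

We keep this functional and move to the basis set of the third level. That single point has a 16.3 kcal/mol barrier in electronic energy above the separated molecules at M06-2X/def2-TZVP//B3LYP-D3(BJ)/def2-SVP in the gas phase. With it stands a reaction energy in electronic energy between the separate, relaxed molecules of the two sides at M06-2X/def2-TZVP//B3LYP-D3(BJ)/def2-SVP in the gas phase that comes to -54.7 kcal/mol. How far is this from our starting value? Going from B3LYP-D3(BJ)/def2-SVP to M06-2X/def2-TZVP//B3LYP-D3(BJ)/def2-SVP, in electronic energy in the gas phase, raises the barrier, counted from the separated molecules, by 10.4 kcal/mol.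

One functional remains, with that same basis set. The calculation has an 11.5 kcal/mol barrier in electronic energy above the separated molecules at PBE0-D3(BJ)/def2-TZVP//B3LYP-D3(BJ)/def2-SVP in the gas phase. We add a reaction energy in electronic energy between the separate, relaxed molecules of the two sides at PBE0-D3(BJ)/def2-TZVP//B3LYP-D3(BJ)/def2-SVP in the gas phase that comes to -56.4 kcal/mol. And the last shift? Going from B3LYP-D3(BJ)/def2-SVP to PBE0-D3(BJ)/def2-TZVP//B3LYP-D3(BJ)/def2-SVP, in electronic energy in the gas phase, raises the barrier, counted from the separated molecules, by 5.6 kcal/mol.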